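At the reactant end of the path stand two separate molecules, and the step as drawn is `CC(=O)[N-:8][N+:5](C)=[CH2:9].Clc1cccc([C:3]#[CH:4])c1>>CC(=O)[N:8]1[N:5](C)[CH2:9][C:3](c2cccc(Cl)c2)=[CH:4]1`. In the left-hand molecule N8 carries an acetyl group and a formal negative charge. N8 is bonded to N5, which carries a methyl group and a formal positive charge, and a double bond joins N5 to C9, a methylene end. The right-hand molecule is a terminal alkyne: a triple bond joins C3 to C4, C3 carries a chlorophenyl ring and C4 carries one hydrogen. The product is a neutral five-membered ring. Its members, in order, are N8, N5, C9, C3 and C4. Two bonds must form, C9-C3 and N8-C4. C9-N5 drops to a single bond, and C3-C4 is drawn triple on the left of the arrow and double on the right. The acetyl group stays on N8, the methyl group on N5 and the chlorophenyl ring on C3. As drawn, from left to right, this step is a 1,3-dipolar cycloaddition of an azomethine imine to an alkyne. Open at this stage are the place of the energy maximum on the path and the sequence of the two new bonds. Tracking them calls for two conventions. The charges are IAO charges and the bond orders are of Wiberg's kind, in the IAO basis. Unless something else is named, an energy here is an electronic energy at B3LYP-D3(BJ)/def2-SVP in the gas phase and a barrier is counted from the complex of the two partners.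

On the climb, the pairs to watch are C9 with C3 and N8 with C4. The point at 26% of the stretch of the path in which the bonds change has an electronic energy at B3LYP-D3(BJ)/def2-SVP in the gas phase of 8.9 kcal/mol above the complex of the two partners, with 2.53 Å for C9-C3 (bond order 0.13), 2.27 Å for N8-C4 (0.20). Where does the transition state lie? The transition state lies at 38% of the stretch of the path in which the bonds change. How high is that saddle point? The path shows a barrier of 10.0 kcal/mol in electronic energy above the complex of the two partners at B3LYP-D3(BJ)/def2-SVP in the gas phase. Beside it stands a barrier of 13.4 kcal/mol in electronic energy above the complex of the two partners at ωB97M-V/def2-TZVP//B3LYP-D3(BJ)/def2-SVP in the gas phase. How far have the bond changes come at that point? Judged by how far the bond changes have come at the transition state, 26% on average (under 40% early, over 60% late), the transition state is early; the per cent of the stretch says where it lies on the way, which is another measure. Which of C9-C3 and N8-C4 has come further there? N8-C4 and C9-C3 are about equally far along at the transition state. And over the whole stretch, do C9-C3 and N8-C4 change together or one after the other? Along the path C9-C3 and N8-C4 change together. At what point is each of them half changed? C9-C3 is half changed at 55% of the stretch of the path in which the bonds change, and N8-C4 is half changed at 55% of that stretch. The path runs in one stage.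

Beyond the transition state, the pairs C9 with C3 and N8 with C4 are again the ones to read. The point at 98% of the stretch of the path in which the bonds change has an electronic energy at B3LYP-D3(BJ)/def2-SVP in the gas phase of 41.9 kcal/mol below the complex of the two partners, with 1.54 Å for C9-C3 (bond order 0.96), 1.47 Å for N8-C4 (1.04). The path goes on beyond the point at 98% of that stretch: the energy there is still 19.8 kcal/mol above the minimum at the product end of the path. The calculation gives a reaction energy of -61.7 kcal/mol in electronic energy between the minima at the two ends of the path at B3LYP-D3(BJ)/def2-SVP in the gas phase.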